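`CS[C:1]([O:5][CH2:8][C:7](c1ncco1)=[CH2:4])=[S:2]`

I have to make S2-C4 and break O5-C8 in `CS[C:1]([O:5][CH2:8][C:7](c1ncco1)=[CH2:4])=[S:2]>>CS[C:1](=[O:5])[S:2][CH2:4][C:7](c1ncco1)=[CH2:8]`. I read the drawing atom by atom. C1 carries a double bond to S2 and a single bond to O5. O5 is bonded to the methylene carbon C8. C8 is joined to C7, which holds the five-membered ring and the methylene end C4. On the product side, C1-O5 rises to a double bond and S2-C1 drops to a single bond. C8-C7 rises to a double bond and C7-C4 drops to a single bond. The methylthio group on C1 and the five-membered ring on C7 come through unchanged. As drawn, from left to right, this step is a concerted [3,3] rearrangement of an O-allylic thiono compound to the S-allylic thiolo compound. The reacting atoms S2, C1, O5, C8, C7 and C4 form a ring of six atoms at the transition state, and its shape is a boat.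

That is the bond work. Now the height. How high is this saddle point? What happens to that height when the kind of energy changes? From where do I start counting?

I fix the convention now: unless something else is named, an energy here is an electronic energy at ωB97M-V/def2-TZVP on geometries from B3LYP-D3(BJ)/def2-SVP in the gas phase, and a barrier is counted from the reactant at its lowest located minimum. I start from the bare electronic energy, and the calculation gives a barrier of 28.1 kcal/mol in electronic energy above the reactant at its lowest located minimum at ωB97M-V/def2-TZVP//B3LYP-D3(BJ)/def2-SVP in the gas phase.

Next I write down a barrier of 26.6 kcal/mol in electronic energy with zero-point energy above the reactant at its lowest located minimum at ωB97M-V/def2-TZVP//B3LYP-D3(BJ)/def2-SVP in the gas phase. Going from electronic energy to electronic energy with zero-point energy at B3LYP-D3(BJ)/def2-SVP in the gas phase lowers the barrier, counted from the reactant at its lowest located minimum, by 1.5 kcal/mol.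

Enthalpy is my next stop. The enthalpy of activation is the difference in enthalpy between the transition state and the reactant. For this step I have a barrier of 26.3 kcal/mol in enthalpy above the reactant at its lowest located minimum at ωB97M-V/def2-TZVP//B3LYP-D3(BJ)/def2-SVP in the gas phase. Going from electronic energy to enthalpy at B3LYP-D3(BJ)/def2-SVP in the gas phase lowers the barrier, counted from the reactant at its lowest located minimum, by 1.8 kcal/mol.

Now free energy, with harmonic modes. I note a barrier of 27.9 kcal/mol in free energy (harmonic, 1 atm) above the reactant at its lowest located minimum at ωB97M-V/def2-TZVP//B3LYP-D3(BJ)/def2-SVP in the gas phase. Going from electronic energy to free energy (harmonic, 1 atm) at B3LYP-D3(BJ)/def2-SVP in the gas phase moves the barrier, counted from the reactant at its lowest located minimum, by 0.2 kcal/mol, which counts as about the same.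

Then I change the treatment of the low modes. The count becomes a barrier of 27.4 kcal/mol in free energy (low modes after Grimme, 1 atm) above the reactant at its lowest located minimum at ωB97M-V/def2-TZVP//B3LYP-D3(BJ)/def2-SVP in the gas phase.

The standard state is the last switch. With harmonic modes I get a barrier of 27.9 kcal/mol in free energy (harmonic, 1 M) above the reactant at its lowest located minimum at ωB97M-V/def2-TZVP//B3LYP-D3(BJ)/def2-SVP in the gas phase. With the Grimme treatment I get a barrier of 27.4 kcal/mol in free energy (low modes after Grimme, 1 M) above the reactant at its lowest located minimum at ωB97M-V/def2-TZVP//B3LYP-D3(BJ)/def2-SVP in the gas phase.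

Now the zero itself. This step has a single reacting molecule. The minimum at the reactant end of the path is a starting point of its own. Counted from there, I find a barrier of 28.1 kcal/mol in electronic energy above the minimum at the reactant end of the path at ωB97M-V/def2-TZVP//B3LYP-D3(BJ)/def2-SVP in the gas phase.

Now the far end of the path, `C=C(CSC(=O)SC)c1ncco1`.

I record a reaction energy in electronic energy between the minima at the two ends of the path at B3LYP-D3(BJ)/def2-SVP in the gas phase that comes to -13.0 kcal/mol.

I close on a reaction energy in electronic energy between the minima at the two ends of the path at ωB97M-V/def2-TZVP//B3LYP-D3(BJ)/def2-SVP in the gas phase that comes to -14.6 kcal/mol.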